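Start with what is drawn, `C[S@:2]([CH2:4][C:9](Cl)=[CH2:8])=[N:6]C(=O)c1cccc(Cl)c1>>C[S:2][N:6](C(=O)c1cccc(Cl)c1)[CH2:8][C:9](Cl)=[CH2:4]`, and read off the groups on the reacting atoms. S2 carries a methyl group, and N6, doubly bonded to S2, carries a benzoyl group with a chlorine on its ring. C4 is a methylene joined to S2. Next to it stands C9, which bears a chlorine, and C8 is the methylene end of the double bond at C9.

What has to change? Compare the two sides and you can name it. The C8-N6 bond forms and the C4-S2 bond breaks, so the allyl chain ends up on nitrogen through its other end. C9-C4 rises to a double bond, and C8-C9 and S2-N6 each drop to a single bond. As drawn, from left to right, this step is a [2,3] rearrangement of an allyl sulfilimine to an N-allyl sulfenamide.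

The saddle point and the minima on both sides were optimised at B3LYP-D3(BJ)/def2-SVP, in the gas phase. The other two levels you will meet, B3LYP-D3(BJ)/def2-TZVP and ωB97M-V/def2-TZVP, are single points on those geometries. So what is open? How high is this barrier at each level? How far does the number differ from one level to another? And what does the whole step release?

The level is B3LYP-D3(BJ)/def2-SVP in the gas phase, the energies are given in electronic energy and a barrier is counted from the reactant at its lowest located minimum, unless something else is named.

Take the basis set to begin with: what do you get at B3LYP-D3(BJ)/def2-TZVP? In electronic energy in the gas phase, the change from B3LYP-D3(BJ)/def2-SVP to B3LYP-D3(BJ)/def2-TZVP//B3LYP-D3(BJ)/def2-SVP raises the barrier, counted from the reactant at its lowest located minimum, by 3.6 kcal/mol. Now change the functional as well: what happens at ωB97M-V/def2-TZVP? In electronic energy in the gas phase, the change from B3LYP-D3(BJ)/def2-SVP to ωB97M-V/def2-TZVP//B3LYP-D3(BJ)/def2-SVP raises the barrier, counted from the reactant at its lowest located minimum, by 11.1 kcal/mol.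

And the barriers themselves? One set of structures, the saddle point and the minima on both sides as optimised at B3LYP-D3(BJ)/def2-SVP, gives a barrier in electronic energy above the reactant at its lowest located minimum in the gas phase of 15.3 kcal/mol at B3LYP-D3(BJ)/def2-SVP, 18.9 kcal/mol at B3LYP-D3(BJ)/def2-TZVP and 26.4 kcal/mol at ωB97M-V/def2-TZVP.

That leaves the two ends of the step. The calculation has a reaction energy that comes to -21.7 kcal/mol between the reactant and the product, each at its lowest located minimum, in electronic energy at B3LYP-D3(BJ)/def2-SVP in the gas phase. Then comes a reaction energy that comes to -13.4 kcal/mol between the reactant and the product, each at its lowest located minimum, in electronic energy at B3LYP-D3(BJ)/def2-TZVP//B3LYP-D3(BJ)/def2-SVP in the gas phase. The third value is a reaction energy that comes to -14.8 kcal/mol between the reactant and the product, each at its lowest located minimum, in electronic energy at ωB97M-V/def2-TZVP//B3LYP-D3(BJ)/def2-SVP in the gas phase.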